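How close can somebody get to the barrier and the transition state of this step from the drawn structures alone?

Let us start with what the forecaster could see, and what it could not. It had the structures, the bonds that change, the level and the medium in front of it, and it saw no number from the calculation. Here is the reaction as drawn: `COc1cccc([C:1](=[O:6])[CH:10]=[C:3]=[O:4])c1.FC(F)(F)[CH:9]=[O:8]>>COc1cccc([C:1]2=[CH:10][C:3](=[O:4])[O:8][C@H:9](C(F)(F)F)[O:6]2)c1`. As drawn, from left to right, this step is a [4+2] cycloaddition of an alpha-oxoketene with a carbonyl compound to a 1,3-dioxin-4-one. Partner A is `COc1cccc([C:1](=[O:6])[CH:10]=[C:3]=[O:4])c1`, which bears C1, C3, O4, O6 and C10, and partner B is `[O:8]=[CH:9]C(F)(F)F`, which bears O8 and C9.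

Read the drawing atom by atom. In partner A the ketone oxygen O6 is bonded to C1, which also carries the aryl ring with its methoxy group. C1 is joined to C10, and C10 to the ketene carbon C3, which bears O4. In partner B the aldehyde carbon C9 carries the trifluoromethyl group and the oxygen O8. Two new bonds must form: O6-C9 and C3-O8. C9-O8, O6-C1 and C10-C3 each drop to a single bond, and C1-C10 rises to a double bond. The product has a six-membered ring.

So what would a reader of those structures make of it? The forecaster reasoned that the central ketene carbon C3 was strongly electrophilic. The aldehyde oxygen O8 should attack it readily, and the forecaster concluded that C3-O8 would be the shorter of the two forming distances at the transition state. The forecaster argued that the trifluoromethyl group made C9 an unusually good acceptor for O6. That pull should bring O6-C9 forward too, yet this distance would stay the longer of the two. The forecaster judged that both partners were polarised in complementary ways. The barrier from the complex should therefore be low. The forecaster pictured the aldehyde as still far from fully bonded at the saddle point, so the transition state should resemble the reactants and should count as early.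

Now the calculation, beginning with the frontier orbitals of the two partners. One pair consists of the HOMO of partner A at -6.4 eV at B3LYP-D3(BJ)/def2-SVP and the LUMO of partner B at -2.2 eV at B3LYP-D3(BJ)/def2-SVP. The other pair consists of the HOMO of partner B at -8.3 eV at B3LYP-D3(BJ)/def2-SVP and the LUMO of partner A at -1.8 eV at B3LYP-D3(BJ)/def2-SVP. The gap from the HOMO of partner A to the LUMO of partner B at B3LYP-D3(BJ)/def2-SVP, 4.2 eV, is smaller than the gap from the HOMO of partner B to the LUMO of partner A at B3LYP-D3(BJ)/def2-SVP, 6.5 eV.

On to the energies. The level is ωB97X-D/def2-TZVP//B3LYP-D3(BJ)/def2-SVP in the gas phase and the energies are given in electronic energy with zero-point energy, unless something else is named; a barrier is counted from the complex of the two partners. For this step the calculation gives an 11.3 kcal/mol barrier in electronic energy with zero-point energy above the complex of the two partners at ωB97X-D/def2-TZVP//B3LYP-D3(BJ)/def2-SVP in the gas phase. The blind forecast of 9.5 kcal/mol for the barrier in electronic energy with zero-point energy above the complex of the two partners at ωB97X-D/def2-TZVP//B3LYP-D3(BJ)/def2-SVP in the gas phase came out 1.8 kcal/mol too low, which counts as a hit. The same path carries a reaction energy in electronic energy with zero-point energy between the minima at the two ends of the path at ωB97X-D/def2-TZVP//B3LYP-D3(BJ)/def2-SVP in the gas phase that comes to -21.7 kcal/mol. The path runs in one stage, with a single imaginary frequency of 189i cm-1 at its saddle point.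

Next come the two forming bonds. The optimised structure has O6-C9 measuring 1.99 Å at the transition state. The forecast of 2.20 Å for O6-C9 came out 0.21 Å too long. The other forming bond appears as C3-O8 measuring 2.14 Å. The forecast of 1.90 Å for C3-O8 came out 0.24 Å too short. The forecast that C3-O8 would be the shorter of the two forming distances does not hold: O6-C9 is the shorter. For scale, the path ends with O6-C9 measuring 1.41 Å at the product end of the path and C3-O8 measuring 1.40 Å.

One further measure comes in here. Bond orders are Wiberg bond orders in the IAO basis and charges are IAO charges, at B3LYP-D3(BJ)/def2-SVP. The forming bonds stand at O6-C9 with a bond order of 0.28 at the transition state and C3-O8 with a bond order of 0.17. The chain of partner A shows C1-C10 with a bond order of 1.21, O6-C1 with a bond order of 1.54 and C10-C3 with a bond order of 1.46. The carbonyl of partner B stands at C9-O8 with a bond order of 1.66, and the carbonyl on C3 at C3-O4 with a bond order of 2.10.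

Charge passes between the partners as well: partner A has given up 0.09 e of charge at the transition state, and partner B has taken up 0.09 e of charge at the transition state. For O6 the path runs from a charge of -0.49 e on O6 at the reactant end of the path to a charge of -0.42 e on O6 at the transition state. For O8 it runs from a charge of -0.35 e on O8 at the reactant end of the path to a charge of -0.43 e on O8 at the transition state. The motion across the saddle point divides between the two contacts: O6-C9 makes up 33% of the stretching of the two forming bonds in the imaginary mode, and C3-O8 makes up 67% of the stretching of the two forming bonds in the imaginary mode.

How far along are the new bonds at that point? O6-C9 has made 27% of its change in bond order at the transition state, and C3-O8 has made 18% of its change in bond order. The two forming bonds have made 22% of their change in bond order on average. The blind forecast that the transition state would be early holds: this is an early transition state.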